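Student: How high is the barrier for turning `CC(C)(C)NN=C=O` into `CC(C)(C)N1NC1=O`, and what does the transition state look like?

Let us begin with what a forecaster had in hand before any number existed. It saw the two drawn structures, the list of bonds that change, and the question. It saw no energy, no length and no bond order. With labels, the step is `C[C:9](C)(C)[NH:5][N:7]=[C:3]=O>>C[C:9](C)(C)[N:7]1[C:3](=O)[NH:5]1`. In the reactant the tert-butyl carbon C9 is bonded to N5, which carries a hydrogen, and N5 is bonded to N7, the nitrogen of the isocyanate group, whose carbon is C3. In the product C9 is attached to N7, and N5, N7 and C3 make up a three-membered ring with the carbonyl oxygen outside it. Reading the two drawings against each other, C9-N5 breaks, C9-N7 forms, and N5-C3 forms to close the ring.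

From these structures the forecaster reasoned toward a barrier. It pictured C9 passing through a bridged arrangement over the nitrogen-nitrogen bond, held by both nitrogens. The forecaster judged such a shift of a saturated quaternary carbon to be costly in itself, since the migrating carbon would be short of electrons in the bridge and, it mistakenly supposed, the methyl groups should help that carbon only a little, when in fact they strongly stabilise an electron-poor carbon. It expected the closing of a small ring in the same step to add further cost. The product was thought to lie above the open isocyanate in energy. On all this the forecaster concluded that the barrier should be very high.

For the geometry, the forecaster reasoned that a product of higher energy should pull the transition state toward the product side. It expected the breaking bond to be stretched, and it expected the forming bond from C9 to be the shorter of the two. It also pictured N5 as swung in toward C3 by then.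

Now to the calculation, geometry before energy. The reacting atoms N5, N7, C3 and C9 form a ring of four atoms at the saddle point, which has a single imaginary frequency of 624i cm-1. Take the bond that breaks. The optimised reactant has C9-N5 measuring 1.49 Å at the reactant end of the path, and the saddle point has C9-N5 measuring 2.32 Å at the transition state. On this distance, the forecast of 2.12 Å for C9-N5 is 0.20 Å shorter than the calculated value. The new bond from the tert-butyl carbon comes next: the search for the saddle point ends with C9-N7 measuring 2.36 Å, against C9-N7 measuring 1.49 Å at the product end of the path. The blind forecast of 2.02 Å for C9-N7 at the transition state is 0.34 Å shorter than the calculated value. The ring-closing bond is found as N5-C3 measuring 1.46 Å.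

How far has each bond come? A word on the measures: the bond orders are of Wiberg's kind, in the IAO basis and the charges are IAO charges, at B3LYP-D3(BJ)/def2-SVP. By these measures, C9-N5 has covered 82% of the way to its product bond order at the transition state, and C9-N7 has covered 18% of the way to its product bond order. For the ring closure, N5-C3 has covered 83% of the way to its product bond order. Over the set, the three forming and breaking bonds have made 61% of their change in bond order on average. Regarding where the saddle point lies on the path, the blind forecast that the transition state would be late holds: the saddle point is late.

The charges tell how the migrating carbon looks in flight. C9 goes from a charge of 0.16 e on C9 at the reactant end of the path to a charge of 0.34 e on C9 at the transition state. N7 carries a charge of -0.25 e on N7 at the reactant end of the path and then a charge of -0.44 e on N7 at the transition state.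

That leaves the energy you asked about. The convention comes once: what follows is electronic energy at ωB97M-V/def2-TZVP on geometries from B3LYP-D3(BJ)/def2-SVP in the gas phase wherever nothing else is named, with each barrier counted from the minimum at the reactant end of the path. The two ends of the path are separated by a reaction energy of 17.1 kcal/mol in electronic energy between the minima at the two ends of the path at ωB97M-V/def2-TZVP//B3LYP-D3(BJ)/def2-SVP in the gas phase. The climb to the saddle point comes out as an 86.9 kcal/mol barrier in electronic energy above the minimum at the reactant end of the path at ωB97M-V/def2-TZVP//B3LYP-D3(BJ)/def2-SVP in the gas phase. As to that height, the blind forecast of 65.0 kcal/mol for the barrier in electronic energy above the minimum at the reactant end of the path at ωB97M-V/def2-TZVP//B3LYP-D3(BJ)/def2-SVP in the gas phase lies 21.9 kcal/mol under the calculated value.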